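`N/[CH:5]=[CH:9]/[CH:8]=[CH2:3].[H][H]`

Look for the ring of atoms in which the bonds change: at the saddle point, C5, C9, C8, C3, Ha and Hb form a ring of six. Walk round that ring with me at the saddle point: C5 to C9, C9 to C8, C8 to C3, C3 to Ha, Ha to Hb, and Hb back to C5.

What goes in and what comes out? You start from `[CH2:3]=[CH:8]/[CH:9]=[CH:5]/N`, with the amino group on C5, and from `[H][H]`, and you end at `[CH3:3]/[CH:8]=[CH:9]\[CH2:5]N`. Which bonds must change? Hb ends up on C5 and Ha ends up on C3, so C5-Hb and C3-Ha are the two new bonds, and Hb-Ha breaks. C5-C9 drops to a single bond, C3-C8 drops to a single bond, and C9-C8 rises to a double bond.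

Where do the structures come from? The saddle point and the minima on both sides were optimised at B3LYP-D3(BJ)/def2-SVP; each other level here is a single point on those geometries. Two questions are open. How high is the barrier at each level, and how far does the number differ from one level to another?

Fix the convention before any energy appears: unless something else is named, an energy here is an electronic energy at B3LYP-D3(BJ)/def2-SVP in the gas phase, and a barrier is counted from the separated molecules.

What does a change of level do to the barrier? Take the other two levels in turn. Set against B3LYP-D3(BJ)/def2-SVP, M06-2X/def2-TZVP//B3LYP-D3(BJ)/def2-SVP raises the barrier, counted from the separated molecules, by 6.2 kcal/mol, both in electronic energy in the gas phase. And the next one? Set against B3LYP-D3(BJ)/def2-SVP, ωB97M-V/def2-TZVP//B3LYP-D3(BJ)/def2-SVP raises the barrier, counted from the separated molecules, by 5.0 kcal/mol, both in electronic energy in the gas phase.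

Now you can ask for the barriers themselves, beginning with the level of the geometry and keeping the same order after it. Keeping the structures of the saddle point and of the minima on both sides as B3LYP-D3(BJ)/def2-SVP gave them, the barrier in electronic energy above the separated molecules in the gas phase is 28.4 kcal/mol at B3LYP-D3(BJ)/def2-SVP, 34.6 kcal/mol at M06-2X/def2-TZVP and 33.4 kcal/mol at ωB97M-V/def2-TZVP.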